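Which bonds change in `CC(C)C[C:4]#[N+:9][CH2-:3].CCC[C:6]#[N:7]>>CCC[C:6]1=[N:7][CH2:3][N:9]=[C:4]1CC(C)C`, and how high is the barrier of this step?

Two bonds have to be made here, C4-C6 and C3-N7. As drawn, from left to right, this step is a 1,3-dipolar cycloaddition of a nitrile ylide to a cyano group. Let us take the molecules one at a time. The nitrile ylide, `[CH2-:3][N+:9]#[C:4]CC(C)C`, is a chain of three reacting atoms: C4, N9 and C3. C4 bears an isobutyl group and is joined by a triple bond to N9, which carries a formal positive charge. N9 is joined by a single bond to C3, a methylene end with a formal negative charge. The other molecule, `CCC[C:6]#[N:7]`, is butanenitrile. Its cyano group has C6 joined by a triple bond to N7, and C6 bears a propyl group. In the new connection, C4 takes C6 as its partner and C3 takes N7. The triple bond C6-N7 becomes a double bond, and the triple bond at C4 becomes a double bond to N9. The product, `CCC[C:6]1=[N:7][CH2:3][N:9]=[C:4]1CC(C)C`, has a new five-membered ring. In it, C3 is a methylene group between the two nitrogens, C4 bears the isobutyl group, C6 bears the propyl group, and the formal charges are gone.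

Both barriers count from the separated molecules, at B3LYP-D3(BJ)/def2-SVP, with geometries and harmonic frequencies of that level, as ideal gases at 298.15 K and 1 atm each; in this class two molecules meet at the saddle point. To reach a free energy of activation the electronic barrier is corrected for zero-point energy, for thermal enthalpy and, through minus the temperature times its change, for entropy. This step's barrier goes from 6.1 kcal/mol in electronic energy to 19.1 kcal/mol in free energy: by +13.0 kcal/mol. By itself the entropy term is +12.3 kcal/mol: two molecules that moved freely are one unit at the saddle point, and that motion is now vibration. A median correction of +13.3 kcal/mol comes from 34 counted steps of the class; the range +12.7 kcal/mol to +14.2 kcal/mol covers four of five; the step told here lies inside that range. Expect a further step's barrier in free energy to be its electronic barrier plus 13.3 kcal/mol, with a margin of 0.9 kcal/mol, as in at least four of five counted steps of the class. On this step the rule predicts 19.4 kcal/mol, the calculation finds 19.1 kcal/mol, 0.3 kcal/mol away, inside the margin.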